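In `c1cc([C:8](=[O:7])[CH2:4][SiH3:3])co1>>c1cc([C:8]([O:7][SiH3:3])=[CH2:4])co1`, the silyl group Si3 sits on C4, a methylene carbon next to the carbonyl carbon C8, and C8 also bears O7 and a furan ring. As drawn, from left to right, this step is a 1,3-shift of a silyl group from carbon to oxygen. What must change can be read from the drawing: Si3-O7 forms, Si3-C4 breaks, C8-O7 drops to a single bond and C4-C8 rises to a double bond. What the drawing leaves open is the energy: how high is the climb, and where does the step end?

The forecaster reasoned that the silicon-oxygen bond would be considerably stronger than the silicon-carbon bond it replaces. Trading a carbon-oxygen double bond for a carbon-carbon double bond should count against that gain. The forecaster expected the furan ring to shift the balance only slightly. The forecaster concluded that the net balance would favour the product. The forecaster reasoned that the cost of the climb would lie in the cyclic transition state and in silicon partly leaving C4 for O7. Silicon's ability to expand its coordination should ease that cost, and the small silyl group and the furan ring should ease it further.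

A sceptic must first ask what "the barrier" is to mean. Unless the sentence names something else, read every energy as electronic energy at ωB97M-V/def2-TZVP on geometries from B3LYP-D3(BJ)/def2-SVP in the gas phase and every barrier as measured from the reactant at its lowest located minimum.

How high, then, is the saddle point? The calculation finds a 27.0 kcal/mol barrier at ωB97M-V/def2-TZVP//B3LYP-D3(BJ)/def2-SVP in the gas phase, in electronic energy, above the reactant at its lowest located minimum. The blind forecast of 30.0 kcal/mol for the barrier in electronic energy above the reactant at its lowest located minimum at ωB97M-V/def2-TZVP//B3LYP-D3(BJ)/def2-SVP in the gas phase was 3.0 kcal/mol too high.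

Does that figure depend on the kind of energy chosen? With zero-point motion counted, the climb comes out as a 26.4 kcal/mol barrier at ωB97M-V/def2-TZVP//B3LYP-D3(BJ)/def2-SVP in the gas phase, in electronic energy with zero-point energy, above the reactant at its lowest located minimum. The enthalpy of activation is the heat taken up at constant pressure on going from the reactant to the saddle point. The calculation sets that quantity at a 25.9 kcal/mol barrier at ωB97M-V/def2-TZVP//B3LYP-D3(BJ)/def2-SVP in the gas phase, in enthalpy, above the reactant at its lowest located minimum.

Does free energy move the number? Harmonic vibrations yield a 27.5 kcal/mol barrier at ωB97M-V/def2-TZVP//B3LYP-D3(BJ)/def2-SVP in the gas phase, in free energy (harmonic, 1 atm), above the reactant at its lowest located minimum. What of the low modes? Their separate treatment brings a 27.1 kcal/mol barrier at ωB97M-V/def2-TZVP//B3LYP-D3(BJ)/def2-SVP in the gas phase, in free energy (low modes after Grimme, 1 atm), above the reactant at its lowest located minimum. What of the standard state? Here the harmonic route leads to a 27.5 kcal/mol barrier at ωB97M-V/def2-TZVP//B3LYP-D3(BJ)/def2-SVP in the gas phase, in free energy (harmonic, 1 M), above the reactant at its lowest located minimum. The other route ends at a 27.1 kcal/mol barrier at ωB97M-V/def2-TZVP//B3LYP-D3(BJ)/def2-SVP in the gas phase, in free energy (low modes after Grimme, 1 M), above the reactant at its lowest located minimum.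

Where, finally, does the step lead? The step ends with a reaction energy of -6.8 kcal/mol at ωB97M-V/def2-TZVP//B3LYP-D3(BJ)/def2-SVP in the gas phase, in electronic energy, between the reactant and the product, each at its lowest located minimum. The blind forecast of -14.0 kcal/mol for the reaction energy in electronic energy between the reactant and the product, each at its lowest located minimum at ωB97M-V/def2-TZVP//B3LYP-D3(BJ)/def2-SVP in the gas phase was 7.2 kcal/mol too low. The path's own ends give a reaction energy of -7.7 kcal/mol at ωB97M-V/def2-TZVP//B3LYP-D3(BJ)/def2-SVP in the gas phase, in electronic energy, between the minima at the two ends of the path. Those ends also give a reaction energy of -5.0 kcal/mol at B3LYP-D3(BJ)/def2-SVP in the gas phase, in electronic energy, between the minima at the two ends of the path.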